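The forecaster thought first of the silicon on seeing the structures. Here they are: `C[Si:1](C)(C)[N:9](c1cccc(F)c1)[CH:4]=[O:3]>>C[Si:1](C)(C)[O:3]/[CH:4]=[N:9]/c1cccc(F)c1`. The step drawn here, read from left to right, is a 1,3-shift of a silyl group from nitrogen to oxygen. Go through the atoms with me before you think about energies. In the reactant Si1 is bonded to N9, and N9 also carries the fluorinated aryl ring and C4, which has its double bond to O3. In the product Si1 is bonded to O3, and C4 has its double bond to N9. Si1-O3 forms and Si1-N9 breaks, while N9-C4 rises to a double bond and C4-O3 drops to a single bond.

What did the forecaster make of this with nothing but the drawings in hand? The forecaster pictured a small ring with silicon bonded to both nitrogen and oxygen at once. It thought that silicon could tolerate five partners in that arrangement. How high a barrier would that mean? The forecaster reasoned that bond breaking and bond forming should run concertedly in the small ring, and it expected that ring to set the height of the barrier. And the distances at the top? The forecaster expected both partial bonds to be stretched beyond their normal lengths, with the silicon-nitrogen bond the longer because it breaks and starts out longer. The forecaster reasoned that reactant and product should be comparably stable and that silicon should sit roughly midway between nitrogen and oxygen. It concluded that the transition state should be central.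

Now you can open the calculation, and you should begin at the top of the path. The saddle point has a single imaginary frequency of 199i cm-1, and the path runs in one stage. Which motion dominates that mode? Here are the two shares: Si1-O3 makes up 71% of the stretching of the two forming and breaking bonds in the imaginary mode, and Si1-N9 makes up 29% of the stretching of the two forming and breaking bonds in the imaginary mode.

Take the bond to nitrogen next. The computed geometries give Si1-N9 at 1.82 Å at the reactant end of the path and Si1-N9 at 2.08 Å at the transition state. The forecast of 2.05 Å for Si1-N9 is 0.03 Å shorter than the calculated value and counts as a hit.

What about the bond to oxygen? Here the optimised structures have Si1-O3 at 1.74 Å at the product end of the path and Si1-O3 at 2.06 Å at the transition state. The forecast of 1.95 Å for Si1-O3 is 0.11 Å shorter than the calculated value and counts as a hit.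

Now turn to the energy, and keep the convention in mind from here on. Barriers are counted from the reactant at its lowest located minimum; unless something else is named they are given in electronic energy, in the gas phase, at ωB97M-V/def2-TZVP//B3LYP-D3(BJ)/def2-SVP. Compare the two ends of the step first: the calculation arrives at a reaction energy of 0.3 kcal/mol in electronic energy between the separate, relaxed molecules of the two sides at ωB97M-V/def2-TZVP//B3LYP-D3(BJ)/def2-SVP in the gas phase. And how high is the climb between them? The barrier in electronic energy above the reactant at its lowest located minimum in the gas phase, always with the saddle point and the minima on both sides as optimised at B3LYP-D3(BJ)/def2-SVP, comes to 20.0 kcal/mol at B3LYP-D3(BJ)/def2-SVP, 21.4 kcal/mol at M06-2X/6-311+G(d,p), 18.7 kcal/mol at PBE0-D3(BJ)/def2-SVP, 21.6 kcal/mol at ωB97X-D/6-311+G(d,p) and 18.4 kcal/mol at ωB97M-V/def2-TZVP. The blind forecast of 27.0 kcal/mol for the barrier in electronic energy above the reactant at its lowest located minimum at ωB97M-V/def2-TZVP//B3LYP-D3(BJ)/def2-SVP in the gas phase lies 8.6 kcal/mol over the calculated value.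

Does a solvent change that picture? Going from the gas phase to a conductor-like polarizable continuum model of acetonitrile at B3LYP-D3(BJ)/def2-SVP, in electronic energy, moves the barrier, counted from the reactant at its lowest located minimum, by 0.8 kcal/mol, which counts as about the same. Now swap the solvent: going from the gas phase to a conductor-like polarizable continuum model of toluene at B3LYP-D3(BJ)/def2-SVP, in electronic energy, moves the barrier, counted from the reactant at its lowest located minimum, by 0.4 kcal/mol, which counts as about the same.

That leaves the electrons at the top of the path, and you need one definition for them. By bond order is meant the Wiberg bond order in the IAO basis, by charge the IAO charge, at B3LYP-D3(BJ)/def2-SVP. Look at the two contacts of silicon, where the saddle point has Si1-O3 with a bond order of 0.36 at the transition state and Si1-N9 with a bond order of 0.44. Around C4 the calculation shows N9-C4 with a bond order of 1.48 and C4-O3 with a bond order of 1.41.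

And the charges on the three heavy atoms at the centre of the action? For silicon you have Si1 with a charge of 1.19 e at the reactant end of the path and Si1 with a charge of 1.20 e at the transition state. Next to it stand N9 with a charge of -0.43 e at the reactant end of the path and N9 with a charge of -0.35 e at the transition state. Then come O3 with a charge of -0.47 e at the reactant end of the path and O3 with a charge of -0.50 e at the transition state.

Where on the path does the saddle point stand, then? Go back to the two silicon contacts: Si1-O3 has covered 52% of the way to its product bond order, and Si1-N9 has covered 42% of the way to its product bond order. On average the two forming and breaking bonds stand at 47% of their change in bond order. The blind forecast that the transition state would be central holds: this is a central transition state.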